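`C[C:1]1=[CH:6][CH2:8][S:10](=O)(=O)[CH2:2][CH:4]=[C:9]1c1ccccn1>>C/[C:1]([CH:6]=[CH2:8])=[C:9](\c1ccccn1)[CH:4]=[CH2:2].O=[S:10]=O`

`C[C:1]1=[CH:6][CH2:8][S:10](=O)(=O)[CH2:2][CH:4]=[C:9]1C#N>>C/[C:1]([CH:6]=[CH2:8])=[C:9](\C#N)[CH:4]=[CH2:2].O=[S:10]=O`

Read from left to right, both reactions drawn here are of one class: each is a cheletropic loss of sulfur dioxide from a 2,7-dihydrothiepine 1,1-dioxide to a hexa-1,3,5-triene whose middle double bond is cis along the chain.

Same in both the 2-pyridyl member and the cyano member: the reactant is a seven-membered ring of six carbons and one sulfur, and that sulfur carries two oxygens. Going round the ring from sulfur: S10, C8, C6, C1, C9, C4, C2, and back to S10. C8 and C2 are the two methylene carbons on S10. C1 carries a methyl group and is double-bonded to C6, C9 is double-bonded to C4, and a single bond joins C1 and C9.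

Two bonds break, C8-S10 and C2-S10, and no new connection between atoms appears. In the drawn carbon chain, C8-C6 rises to a double bond, C4-C2 rises to a double bond, and C1-C9 rises to a double bond. C6-C1 drops to a single bond, and so does C9-C4.

The one changed group sits on C9: a pyridine ring attached through the carbon next to its nitrogen in the 2-pyridyl member, a cyano group in the cyano member. C9 is bonded to neither C2 nor S10; C4 stands between C9 and C2, so the group is further off from the breaking bonds, on an atom that keeps its three neighbours.

The products are sulfur dioxide and an open chain running C8, C6, C1, C9, C4, C2, with the methyl group on C1 and the changed group on C9.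

A barrier means, for both members, the height above the reactant at its lowest located minimum; gaps of 1.0 kcal/mol or less are left uncalled; the kind of energy and the level stay the same throughout: electronic energy, at B3LYP-D3(BJ)/def2-SVP; the energies in both media rest on the geometries optimised in the gas phase.

The 2-pyridyl member's barrier stands at 23.4 kcal/mol and the cyano member's at 21.3 kcal/mol in the gas phase: the two lie 2.1 kcal/mol apart, and the cyano member has the lower barrier.

In a conductor-like polarizable continuum model of acetonitrile one finds a barrier of 24.8 kcal/mol for the 2-pyridyl member and of 22.5 kcal/mol for the cyano member; between the two lies a gap of 2.3 kcal/mol, the cyano member being the lower.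

From the gas phase to the conductor-like model of acetonitrile the 2-pyridyl member's barrier moves by +1.4 kcal/mol and the cyano member's by +1.2 kcal/mol: the gap (the cyano member's barrier less the 2-pyridyl member's) goes from -2.1 kcal/mol to -2.3 kcal/mol and so moves by 0.2 kcal/mol.

Across 128 counted pairs of 92 reactions in this class, a single barrier moves by a median of 1.2 kcal/mol, the gap of a pair by a median of 0.3 kcal/mol, signs left aside; eight of ten gaps keep within 0.6 kcal/mol; the order that is called in the gas phase, in 67 pairs, stands in the conductor-like model of acetonitrile in 61, is turned round in none and is too close to call in 6; the count holds this pair too.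

As for a further pair of this class, the estimate of the gap in the conductor-like model of acetonitrile is the gap in the gas phase, to within 0.6 kcal/mol in eight cases of ten; against a gap's 0.3 kcal/mol, a barrier's own median move is 1.2 kcal/mol: twice as much or more; none of these numbers says how accurate the continuum model is.

This pair's own move of the gap, 0.2 kcal/mol, lies within the 0.6 kcal/mol of eight in ten; the order of the two holds, with the cyano member the lower in the gas phase as in the conductor-like model of acetonitrile.

How often such an estimate holds was counted on some computed cases of the class; for further cases it may hold less often.

Outside that comparison, on the same geometries, the more reliable ωB97M-V/def2-TZVP gives gas-phase barriers of 40.4 kcal/mol for the 2-pyridyl member and 37.7 kcal/mol for the cyano member.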